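The step under discussion is `C=C(O[C:6](C)=[O:2])[CH:1](C)[OH:7]>>C=C(O[CH:6](C)[OH:2])[C:1](C)=[O:7]`. In this step, as in every member of its class, a carbon-hydrogen bond forms, a hydrogen-oxygen bond forms, a carbon-hydrogen bond breaks, a hydrogen-oxygen bond breaks, a carbon-oxygen single bond becomes a double bond and a carbon-oxygen double bond becomes a single bond; the members are steps that start from one molecule, all from two public data sets and recomputed here. Membership goes by the changing bonds and by which of them share an atom, not by what else the molecule bears; the largest member has 10 non-hydrogen atoms.

C6-H1 and O2-H7 have to be made, and C1-H1 and O7-H7 have to be broken: H1 passes from C1 to C6, and H7 passes from O7 to O2. In the same step C1-O7 rises to a double bond and C6-O2 drops to a single bond. The reactant, `C=C(O[C:6](C)=[O:2])[CH:1](C)[OH:7]`, is an open-chain molecule built on an alkene with a methylene end. The other alkene carbon carries C1 and the ester oxygen that links it to C6. C1 is a secondary alcohol carbon: it bears a methyl group, H1 and the hydroxyl oxygen O7, and O7 bears H7. C6 is the carbonyl carbon of the ester group: it bears a methyl group, the linking oxygen and O2. At the saddle point the reacting atoms C1, H1, C6, O2, H7 and O7 form a ring of six atoms. The product, `C=C(O[CH:6](C)[OH:2])[C:1](C)=[O:7]`, is new in two places: C1 is now a ketone carbon, and C6 is a hemiacetal carbon that bears the former H1 and the hydroxyl group made of O2 and the former H7.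

Gas phase, electronic energies, barriers from the minimum at the reactant end of the path; the geometries come from B3LYP-D3(BJ)/def2-SVP. This step's barrier reads 46.7 kcal/mol at B3LYP/def2-SVP and 46.1 kcal/mol at B3LYP-D3(BJ)/def2-SVP, a move by -0.6 kcal/mol. The class's own record, 80 steps computed alike: a median move of -0.5 kcal/mol, eight of ten from -1.2 kcal/mol to +0.1 kcal/mol: this step lies inside that span. The class's median move is small, -0.5 kcal/mol, so it is the allowance that counts; the barrier at B3LYP-D3(BJ)/def2-SVP of a next step computed alike is estimated by its barrier at B3LYP/def2-SVP with the class's median added, give or take 0.7 kcal/mol: in the class itself that held for eight of ten or more of the steps. If nothing is added, this step's barrier at B3LYP/def2-SVP is 0.6 kcal/mol off the one at B3LYP-D3(BJ)/def2-SVP; adding the median gives 46.2 kcal/mol and leaves 0.1 kcal/mol: within the allowance. This step is itself among the 80 steps counted.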